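The forecaster's first thought on seeing the structures was that the imine carbon would be the electrophilic end of its molecule.

The step as drawn is `Br[C:1]([CH:4]=[CH2:8])=[CH2:3].C/[N:6]=[CH:5]/c1cccc([N+](=O)[O-])c1>>C[N:6]1[CH2:8][CH:4]=[C:1](Br)[CH2:3][C@@H:5]1c1cccc([N+](=O)[O-])c1`. As drawn, from left to right, this step is a hetero-Diels-Alder reaction of a diene with a heterodienophile. Partner A is `[CH2:8]=[CH:4][C:1](=[CH2:3])Br`, which bears C1, C3, C4 and C8, and partner B is `C/[N:6]=[CH:5]/c1cccc([N+](=O)[O-])c1`, which bears C5 and N6. Two bonds form, C3-C5 and C8-N6. The product holds a ring of six atoms. C5-N6 drops to a single bond. C3-C1 and C4-C8 each drop to a single bond, and C1-C4 rises to a double bond. The path followed here is the exo one.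

Which of the two new bonds should run ahead? The forecaster reasoned that the nitrophenyl ring would draw electron density out of the imine and make C5 more electrophilic still. It thought that the bromine on C1 would push some electron density toward C3, so that C3 would be the more nucleophilic end of the diene. The forecaster concluded that C3-C5 should be the dominant contact at the transition state and the shorter, more developed bond. It reasoned that C8-N6 would lag considerably, since the nitrogen would be the poorer partner for the diene end at this stage.

How high should the climb be, and where on the path should the saddle point sit? The forecaster judged a neutral imine without acid activation to be a sluggish partner. It assumed that the bromine would activate the diene only modestly. Both points should push the barrier up. The forecaster pictured the transition state midway along the path.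

How long are the two new bonds at the saddle point? The optimised structure has C3-C5 measuring 2.67 Å at the transition state. The forecast of 2.15 Å for C3-C5 is 0.52 Å shorter than the calculated value. The other new bond appears as C8-N6 measuring 1.86 Å. The forecast of 2.50 Å for C8-N6 is 0.64 Å longer than the calculated value. The finished ring has C3-C5 measuring 1.54 Å at the product end of the path and C8-N6 measuring 1.46 Å.

How far has each bond come at that point? The bond orders are of Wiberg's kind, in the IAO basis and the charges are IAO charges, at B3LYP-D3(BJ)/def2-SVP. The new bonds show C3-C5 with a bond order of 0.18 at the transition state and C8-N6 with a bond order of 0.53. Alongside them stand C3-C1 with a bond order of 1.61, C4-C8 with a bond order of 1.36 and C5-N6 with a bond order of 1.54. The remaining bond of the four-carbon chain shows C1-C4 with a bond order of 1.32. C3-C5 stands at 19% of its change in bond order, and C8-N6 stands at 53% of its change in bond order. On average the two forming bonds stand at 36% of their change in bond order, with a synchronicity of 0.53 at the transition state. The blind forecast that the transition state would be central does not hold: the transition state is early.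

Which bond is the further along, and does the path pause anywhere? At the transition state, C8-N6 is further along than C3-C5. The blind forecast that C3-C5 would be the shorter, more developed bond does not hold. The path has a single stage.

How much charge passes between the two molecules on the way up? Partner A has taken up 0.05 e of charge at the transition state, and partner B has given up 0.05 e of charge at the transition state.

What does the step cost, and what does it return? The level is B3LYP-D3(BJ)/def2-TZVP//B3LYP-D3(BJ)/def2-SVP in the gas phase, the energies are given in electronic energy and a barrier is counted from the separated molecules, unless something else is named. The energy of the saddle point splits into parts: 19.8 kcal/mol of electronic energy to distort partner A into its transition-state shape at B3LYP-D3(BJ)/def2-SVP in the gas phase is the first of them, and the whole reads as follows in one line of account. The 19.8 kcal/mol of electronic energy to distort partner A, the 5.1 kcal/mol of electronic energy to distort partner B and the electronic interaction energy of -10.5 kcal/mol between them add up to the barrier of 14.4 kcal/mol in electronic energy above the separated molecules at B3LYP-D3(BJ)/def2-SVP in the gas phase. With the ring closed, the step ends at a reaction energy of -24.9 kcal/mol at B3LYP-D3(BJ)/def2-TZVP//B3LYP-D3(BJ)/def2-SVP in the gas phase, in electronic energy, between the separate, relaxed molecules of the two sides. For the climb itself the calculation has a barrier of 18.2 kcal/mol at B3LYP-D3(BJ)/def2-TZVP//B3LYP-D3(BJ)/def2-SVP in the gas phase, in electronic energy, above the separated molecules. The blind forecast of 24.0 kcal/mol for the barrier in electronic energy above the separated molecules at B3LYP-D3(BJ)/def2-TZVP//B3LYP-D3(BJ)/def2-SVP in the gas phase lies 5.8 kcal/mol over the calculated value. On the same geometries the more reliable ωB97M-V/def2-TZVP gives this step a barrier of 21.3 kcal/mol and a reaction energy of -33.6 kcal/mol.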